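`C[C:6](=[CH2:9])/[CH:8]=[CH:7]/c1ccccc1.N#C[C:4]#[CH:5]`

A phenyl group sits on C7. A methyl group sits on C6. C9 is a methylene end, and C8 holds one hydrogen between C6 and C7. On the other partner, a cyano group sits on C4 and C5 holds one hydrogen. I write the step down as drawn: `C[C:6](=[CH2:9])/[CH:8]=[CH:7]/c1ccccc1.N#C[C:4]#[CH:5]>>C[C:6]1=[CH:8][C@@H:7](c2ccccc2)[CH:5]=[C:4](C#N)[CH2:9]1`.

The step drawn here, read from left to right, is a Diels-Alder reaction with an alkyne as the dienophile.

I fix the bonds next. The new bonds are C9-C4 and C7-C5. C6-C8 rises to a double bond. C9-C6 and C8-C7 each drop to a single bond. C4-C5 is triple on the left and double on the right. The atoms C4, C5, C7, C8, C6 and C9 close one ring of six.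

Before any energy, I take the forecaster's reasoning. The forecaster reasoned that the cyano group would make the alkyne electron poor. It reasoned that the methyl and phenyl groups would make the diene somewhat electron rich. The forecaster argued that a stiff triple bond would need to distort more than a double bond. That should make the climb harder, with the cyano group expected to help. For the energy released, the forecaster reasoned that trading two pi bonds for two sigma bonds would pay strongly. It expected a small penalty from the lost phenyl conjugation. It also expected a ring with two double bonds to release somewhat less than a ring with one, but that premise is mistaken, since a Diels-Alder reaction generally releases more energy with an alkyne than with an alkene.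

I need a convention now. Unless something else is named, an energy here is an electronic energy at ωB97M-V/def2-TZVP on geometries from B3LYP-D3(BJ)/def2-SVP in the gas phase and a barrier is counted from the separated molecules.

I begin with the bare electronic energy. The calculation gives a barrier that comes to 18.7 kcal/mol in electronic energy above the separated molecules at ωB97M-V/def2-TZVP//B3LYP-D3(BJ)/def2-SVP in the gas phase. The blind forecast of 22.0 kcal/mol for the barrier in electronic energy above the separated molecules at ωB97M-V/def2-TZVP//B3LYP-D3(BJ)/def2-SVP in the gas phase came out 3.3 kcal/mol too high.

I go on to the next kind of energy. Zero-point energy brings a barrier that comes to 19.2 kcal/mol in electronic energy with zero-point energy above the separated molecules at ωB97M-V/def2-TZVP//B3LYP-D3(BJ)/def2-SVP in the gas phase. Enthalpy brings a barrier that comes to 18.7 kcal/mol in enthalpy above the separated molecules at ωB97M-V/def2-TZVP//B3LYP-D3(BJ)/def2-SVP in the gas phase. I take free energy next, and I find a barrier that comes to 30.2 kcal/mol in free energy (harmonic, 1 atm) above the separated molecules at ωB97M-V/def2-TZVP//B3LYP-D3(BJ)/def2-SVP in the gas phase.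

I must be clear on the soft vibrations. Grimme's treatment gives each vibration an entropy between that of a harmonic oscillator and that of a free rotor, the softer the vibration the closer to the rotor, while zero-point energy and enthalpy stay harmonic. With that treatment I have a barrier that comes to 30.9 kcal/mol in free energy (low modes after Grimme, 1 atm) above the separated molecules at ωB97M-V/def2-TZVP//B3LYP-D3(BJ)/def2-SVP in the gas phase.

I switch the standard state, and the harmonic treatment gives a barrier that comes to 28.3 kcal/mol in free energy (harmonic, 1 M) above the separated molecules at ωB97M-V/def2-TZVP//B3LYP-D3(BJ)/def2-SVP in the gas phase. Grimme's treatment on that standard state gives a barrier that comes to 29.0 kcal/mol in free energy (low modes after Grimme, 1 M) above the separated molecules at ωB97M-V/def2-TZVP//B3LYP-D3(BJ)/def2-SVP in the gas phase.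

I move the zero now. The two partners can start from the complex they form. From that complex I have a barrier that comes to 20.2 kcal/mol in electronic energy above the complex of the two partners at ωB97M-V/def2-TZVP//B3LYP-D3(BJ)/def2-SVP in the gas phase. In free energy, the same start gives a barrier that comes to 24.1 kcal/mol in free energy (harmonic, 1 M) above the complex of the two partners at ωB97M-V/def2-TZVP//B3LYP-D3(BJ)/def2-SVP in the gas phase.

I turn to where the step leads.

The step has a -65.6 kcal/mol reaction energy in electronic energy between the separate, relaxed molecules of the two sides at ωB97M-V/def2-TZVP//B3LYP-D3(BJ)/def2-SVP in the gas phase.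

The blind forecast of -40.0 kcal/mol for the reaction energy in electronic energy between the separate, relaxed molecules of the two sides at ωB97M-V/def2-TZVP//B3LYP-D3(BJ)/def2-SVP in the gas phase came out 25.6 kcal/mol too high.

The path has a -64.2 kcal/mol reaction energy in electronic energy between the minima at the two ends of the path at ωB97M-V/def2-TZVP//B3LYP-D3(BJ)/def2-SVP in the gas phase.

The path also has a -61.5 kcal/mol reaction energy in electronic energy between the minima at the two ends of the path at B3LYP-D3(BJ)/def2-SVP in the gas phase.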